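`CO[C@H:1]1[C:6](=O)[CH:2]=[C:5]1c1ccc(C)cc1>>CO/[CH:1]=[C:5](/c1ccc(C)cc1)[CH:2]=[C:6]=O`

`CO[C@@H:1]1[C:6](=O)[CH:2]=[C:5]1O[Si](C)(C)C>>CO/[CH:1]=[C:5](/O[Si](C)(C)C)[CH:2]=[C:6]=O`

One class holds both reactions shown: taken from left to right as drawn, either one is an electrocyclic ring opening of a cyclobutenone to a vinylketene.

The single change between the two structures lies at C5: the 4-methylphenyl member carries a 4-methylphenyl group there, bound through a ring carbon, and the trimethylsiloxy member carries a trimethylsiloxy group, bound through its oxygen. On the left-hand side of each reaction stands a four-membered carbocycle with a ketone in the ring and a methoxy group on a ring carbon. The ring atoms run C1, C6, C2, C5: C1 bears the methoxy group and one hydrogen, C6 bears the carbonyl oxygen, and C2-C5 is the ring double bond. On the right-hand side stands an open chain. The bond C6-C1 breaks. C6-C2 rises to a double bond, and C6 then has two double bonds, one to C2 and one to its oxygen. C5-C1 rises to a double bond, and C2-C5 drops to a single bond. On both sides of each reaction the varied group sits directly on C5, an atom whose bonds change, and C5 is bonded to C1, one end of the broken bond.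

A difference of 1.0 kcal/mol or less is too close to call; above that, the lower reaction energy is the more negative or less positive one; one definition serves both members: right-hand side less left-hand side, taken between the reactant and the product, each at its lowest located minimum; only the level changes; the reaction energies stay electronic and in the gas phase; the structures of reactants and products were optimised once, at B3LYP-D3(BJ)/def2-SVP, and both levels use them.

At B3LYP-D3(BJ)/def2-SVP the 4-methylphenyl member shows a reaction energy of -2.6 kcal/mol, the trimethylsiloxy member one of 3.7 kcal/mol; the two differ by 6.3 kcal/mol, with the 4-methylphenyl member the lower.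

Taken at B3LYP-D3(BJ)/def2-TZVP, the reaction energy is -3.6 kcal/mol in the 4-methylphenyl member's case and 0.9 kcal/mol in the trimethylsiloxy member's; the two differ by 4.5 kcal/mol, with the 4-methylphenyl member the lower.

On paper, the trimethylsiloxy member's reaction forwards and the 4-methylphenyl member's backwards add up to an exchange, whose energy is the trimethylsiloxy member's reaction energy less the 4-methylphenyl member's.

Between B3LYP-D3(BJ)/def2-SVP and B3LYP-D3(BJ)/def2-TZVP the shifts in reaction energy are -1.0 kcal/mol for the 4-methylphenyl member, -2.8 kcal/mol for the trimethylsiloxy member; the difference between the two changes by 1.8 kcal/mol, from +6.3 kcal/mol to +4.5 kcal/mol.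

For 350 pairs from 307 reactions of the class, a reaction energy shifts by 1.9 kcal/mol in the median, a difference by 0.7 kcal/mol (sizes only); eight in ten differences change by 1.4 kcal/mol at most; ranking is possible at B3LYP-D3(BJ)/def2-SVP for 259 pairs: at B3LYP-D3(BJ)/def2-TZVP the ranking comes out the same in 220, opposite in none, too close to call in 39; that count includes this pair.

If the pair is a new one of this class, the difference at B3LYP-D3(BJ)/def2-SVP serves as the estimate at B3LYP-D3(BJ)/def2-TZVP, to within 1.4 kcal/mol eight times out of ten; in 220 of the 259 ranked pairs the lower member stays the same; the 0.7 kcal/mol of a difference compares with 1.9 kcal/mol for a reaction energy on its own: at least double; the counts compare one setting with the other and give no verdict on either level.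

Carried over unchanged, this pair's difference would be off by 1.8 kcal/mol, outside the 1.4 kcal/mol allowed; the ranking is the same both times: the 4-methylphenyl member lies lower at B3LYP-D3(BJ)/def2-SVP and at B3LYP-D3(BJ)/def2-TZVP.

How often such an estimate holds was counted on some computed cases of the class; for further cases it may hold less often.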